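`C=C[C:6]#[N+:3][O-:7].O=C1C=CC(=O)[CH:4]=[C:8]1F`

Two bonds have to be made here, C6-C8 and O7-C4, and in the same step C6-N3 drops to a double bond and C8-C4 drops to a single bond. The whole reaction reads `C=C[C:6]#[N+:3][O-:7].O=C1C=CC(=O)[CH:4]=[C:8]1F>>C=C[C:6]1=[N:3][O:7][C@@H:4]2C(=O)C=CC(=O)[C@:8]12F`. Atoms C6, N3 and O7 belong to `C=C[C:6]#[N+:3][O-:7]`, a chain of three heavy atoms with a vinyl group on its carbon end. In this chain C6 is triply bonded to N3, N3 carries a formal positive charge, and O7, bonded to N3, carries a formal negative charge. Atoms C4 and C8 belong to `O=C1C=CC(=O)[CH:4]=[C:8]1F`, a fluoroquinone: a six-membered ring with two ketone carbonyl groups in para positions and two carbon-carbon double bonds. C8 carries the fluorine atom and C4 a hydrogen atom, and each of them is bonded to one of the two carbonyl carbons. The other ring double bond has a hydrogen atom on each of its carbons and is drawn unchanged on both sides of the reaction. The product is `C=C[C:6]1=[N:3][O:7][C@@H:4]2C(=O)C=CC(=O)[C@:8]12F`, a bicyclic molecule in which a five-membered isoxazoline ring is fused to a six-membered carbocycle. The new ring runs from C6 through N3, O7, C4 and C8 back to C6, and N3 and O7 are drawn without formal charges. The vinyl group remains on C6, which is now the carbon of the ring's carbon-nitrogen double bond. The fluorine atom remains on C8, a quaternary carbon bonded to C6, C4, fluorine and a carbonyl carbon. C4 keeps its hydrogen atom and now carries O7 as well as its carbonyl neighbour. Both carbonyl groups remain in the six-membered ring, and C4 and C8 are its fusion atoms, each drawn as a stereocentre. A card of this reaction's class is counted over 54 reactions that we have computed ourselves, each with a path that joins its two ends; each is, as drawn, a 1,3-dipolar cycloaddition of a nitrile oxide to an alkene; all of them pair a nitrile oxide with a doubly activated cyclic alkene. A barrier counts from the separated molecules; all energies are electronic, at ωB97M-V/def2-TZVP//B3LYP-D3(BJ)/def2-SVP in the gas phase. The card's median barrier is 7.4 kcal/mol, and eight of ten of its barriers lie between 5.1 kcal/mol and 12.6 kcal/mol. With each member left out in turn, the median of the others misses its barrier by 2.3 kcal/mol on the mean and comes within two kcal/mol for 56% of them. Made without this reaction, the estimate is 7.3 kcal/mol. The barrier from the calculation itself is 13.3 kcal/mol. That lies over the upper end of the span of the card's middle eight tenths. The estimate missed by 6.0 kcal/mol, too low; that is larger than the card's mean error of 2.3 kcal/mol. At the saddle point, for C6-C8 eight of ten of the card's reactions have 2.11 Å to 2.24 Å, the card estimates 2.17 Å, and the calculation gives 2.09 Å; for O7-C4 eight of ten of the card's reactions have 2.20 Å to 2.38 Å, the card estimates 2.29 Å, and the calculation gives 2.22 Å. The saddle point is early, judged by how far the bond changes have come.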